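`CC(C)[S@:1]([S:5][CH3:4])=[O:9]`

The sulfur S1 in `CC(C)[S@:1]([S:5][CH3:4])=[O:9]` bears an isopropyl group, a double bond to the oxygen O9 and a single bond to a second sulfur, S5. S5 carries a methyl group, whose carbon is C4 and one of whose three hydrogens is H4. S1 is drawn with a defined configuration. The reaction as drawn is `CC(C)[S@:1]([S:5][CH3:4])=[O:9]>>[CH2:4]=[S:5].CC(C)[S:1][OH:9]`. The step drawn here, read from left to right, is a syn elimination of a thiosulfinate over five centres, giving a thiocarbonyl compound and a sulfenic acid. Two bonds break, H4-C4 and S5-S1, and one forms, H4-O9. At the saddle point the reacting atoms S1, O9, H4, C4 and S5 make up a ring of five atoms. In `[CH2:4]=[S:5]`, C4-S5 rises to a double bond and C4 is now a methylene end. In `CC(C)[S:1][OH:9]`, S1-O9 drops to a single bond, and O9 now bears the former H4.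

Both barriers count from the reactant at its lowest located minimum, at B3LYP-D3(BJ)/def2-SVP, with geometries and harmonic frequencies of that level, as an ideal gas at 298.15 K and 1 atm; in this class one molecule passes through the saddle point. A Gibbs free energy of activation adds to the electronic barrier the changes in zero-point energy, thermal enthalpy and, times minus the temperature, entropy. In electronic energy the barrier is 17.9 kcal/mol, in free energy 15.1 kcal/mol: this step's correction comes to -2.8 kcal/mol. Counted over 96 of the class's steps, the correction has a median of -3.2 kcal/mol; the middle four fifths reach from -4.1 kcal/mol to -2.8 kcal/mol; the step told here lies at the upper end of that range. To estimate a further step of this class, take 3.2 kcal/mol off its electronic barrier and expect to be within 0.9 kcal/mol, as for at least four in five counted steps. Here: 14.7 kcal/mol with the median correction, 15.1 kcal/mol by the calculation: 0.4 kcal/mol apart, inside the margin. The def2-SVP basis is too small for the bonds of oxidised sulfur. With the geometries unchanged, a better level, ωB97M-V/def2-TZVP, gives this step an electronic barrier of 28.2 kcal/mol.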